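Look at the groups on the reacting atoms in `CC(=O)[N:8]=[S@@:4](C(C)C)[CH2:9][C:6](C)=[CH2:1]>>CC(=O)[N:8]([CH2:1][C:6](C)=[CH2:9])[S:4]C(C)C`. S4 carries an isopropyl group and is drawn with a double bond to N8, and N8 carries an acetyl group. C9 is a methylene on sulfur, joined to C6, which bears a methyl group and a double bond to the methylene end C1. On the right-hand side N8 keeps its acetyl group and now holds C1, S4 keeps its isopropyl group, and the double bond stands between C6 and C9.

As drawn, from left to right, this step is a [2,3] rearrangement of an allyl sulfilimine to an N-allyl sulfenamide.

C1-N8 forms and C9-S4 breaks, while C6-C9 rises to a double bond and both C1-C6 and N8-S4 drop to single bonds.

The forecaster reasoned that the acetyl group would withdraw electron density from N8, dampen its nucleophilicity and make the forming bond lag. It expected the methyl group on C6 to stabilise positive character in the allyl fragment as the sulfur bond stretched. The forecaster concluded that C9-S4 would change before C1-N8 on a single-stage path. The forecaster argued that a large driving force should keep the barrier within reach of mild heating. It pictured the ring only partly closed and the sulfur bond stretched, and it judged the transition state central.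

Now the calculation. By bond order is meant the Wiberg bond order in the IAO basis. Unless the sentence names something else, read every energy as electronic energy at B3LYP-D3(BJ)/def2-SVP in the gas phase and every barrier as measured from the minimum at the reactant end of the path.

The bonds to watch are C1-N8 and C9-S4. 1% of the way along the stretch of the path in which the bonds change, the electronic energy at B3LYP-D3(BJ)/def2-SVP in the gas phase lies 4.0 kcal/mol above the minimum at the reactant end of the path; C1-N8 measures 2.89 Å (bond order 0.02), C9-S4 measures 1.95 Å (0.79).

Where does the transition state lie? The transition state is reached at 54% of the stretch of the path in which the bonds change. At that saddle point, C9-S4 is further along than C1-N8 at the transition state. The blind forecast that the transition state would be central holds: early or late is judged here by the bond orders: on average the two forming and breaking bonds have come 45% of their way at the transition state (early under 40%, late over 60%), which makes it central; the place on the way, in per cent of the stretch, is a second measure.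

Do C1-N8 and C9-S4 change together or one after the other? C9-S4 is half changed at 43% of the stretch of the path in which the bonds change, and C1-N8 is half changed at 69% of that stretch. The blind forecast that C9-S4 would change before C1-N8 along the path holds: along the path C9-S4 changes before C1-N8. For the path as a whole, the forecast that the path would run in one stage holds: the path runs in one stage.

How high is the pass? The calculation gives a 23.8 kcal/mol barrier at ωB97M-V/def2-TZVP//B3LYP-D3(BJ)/def2-SVP in the gas phase, in electronic energy, above the minimum at the reactant end of the path. Beside it stands a 12.5 kcal/mol barrier at B3LYP-D3(BJ)/def2-SVP in the gas phase, in electronic energy, above the minimum at the reactant end of the path. The blind forecast of 21.0 kcal/mol for the barrier in electronic energy above the minimum at the reactant end of the path at B3LYP-D3(BJ)/def2-SVP in the gas phase proved 8.5 kcal/mol too high.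

On the far side of the pass, C1-N8 and C9-S4 are the two bonds to read again. 99% of the way along the stretch of the path in which the bonds change, the electronic energy at B3LYP-D3(BJ)/def2-SVP in the gas phase lies 5.9 kcal/mol below the minimum at the reactant end of the path; C1-N8 measures 1.53 Å (bond order 0.91), C9-S4 measures 2.87 Å (0.04).

The path goes on beyond the point at 99% of that stretch: the energy there is still 18.3 kcal/mol above the minimum at the product end of the path. The whole step comes to a -24.2 kcal/mol reaction energy at B3LYP-D3(BJ)/def2-SVP in the gas phase, in electronic energy, between the minima at the two ends of the path. A basis as small as def2-SVP describes oxidised sulfur poorly. On the same geometries the more reliable ωB97M-V/def2-TZVP gives this step a reaction energy of -17.5 kcal/mol.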